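The forecaster had before it only the drawn structures, the list of bonds that change, and the level and medium of the calculation; no energy, no length and no bond order was available to it. The reactant is `C=C/C=C\Cc1ccc(C#N)cc1` and the product is `C/C=C\C=C/c1ccc(C#N)cc1`, and the labelled reaction is `N#Cc1ccc([CH2:2]/[CH:1]=[CH:7]\[CH:5]=[CH2:6])cc1>>N#Cc1ccc(/[CH:2]=[CH:1]\[CH:7]=[CH:5]/[CH3:6])cc1`. In the reactant C2 is a benzylic carbon: it carries the aryl ring, whose para position bears the cyano group, and it carries the hydrogen H2. C2 is joined to C1, and the chain runs on through C7 and C5 to the methylene end C6. In the step H2-C2 breaks and H2-C6 forms. C2-C1 rises to a double bond, and C7-C5 rises to a double bond. C1-C7 drops to a single bond, and C5-C6 drops to a single bond. In the product C6 is a methyl carbon, and the double bond at C2 stands next to the aryl ring.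

The forecaster reasoned that the hydrogen would pass from one carbon to the other in a cyclic arrangement with the whole unsaturated chain taking part. It reasoned that the character developing at the benzylic carbon would be stabilised by the ring, and that the cyano group would spread that density further. The barrier was therefore expected to lie below the usual value for a shift of this type. The forecaster argued that the product should profit from conjugation between chain and ring that the reactant lacks, so that the step should release energy. From this the forecaster inferred that the transition state would lie toward the reactant side. The breaking bond should then be the shorter of the two bonds to the migrating hydrogen, though both were expected to be stretched.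

The geometry of the saddle point comes before the energy. On the way from C2 the hydrogen starts with an H2-C2 distance of 1.10 Å at the reactant end of the path, and the optimised saddle point has an H2-C2 distance of 1.45 Å at the transition state. The forecast of 1.42 Å for H2-C2 came out 0.03 Å too short, which counts as a hit. Toward the methylene end the same structure shows an H2-C6 distance of 1.44 Å. For this contact, the forecast of 1.49 Å for H2-C6 came out 0.05 Å too long, which counts as a hit.

How far each bond has come is a matter of bond orders; charges are IAO charges and bond orders are Wiberg bond orders in the IAO basis, at B3LYP-D3(BJ)/def2-SVP. By this count H2-C2 has made 52% of its change in bond order at the transition state, and H2-C6 has made 47% of its change in bond order. The chain responds with a bond order of 1.30 for C2-C1 and a bond order of 1.52 for C1-C7. The motion across the saddle point has a single imaginary frequency of 1537i cm-1. As to the place of the saddle point on the path, the blind forecast that the transition state would be early does not hold: this is a central transition state.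

There remains the height of the climb. By convention, barriers are counted from the reactant at its lowest located minimum; unless something else is named they are given in electronic energy with zero-point energy, in the gas phase, at ωB97M-V/def2-TZVP//B3LYP-D3(BJ)/def2-SVP. The calculation finds a barrier of 34.7 kcal/mol in electronic energy with zero-point energy above the reactant at its lowest located minimum at ωB97M-V/def2-TZVP//B3LYP-D3(BJ)/def2-SVP in the gas phase. On this height, the blind forecast of 31.0 kcal/mol for the barrier in electronic energy with zero-point energy above the reactant at its lowest located minimum at ωB97M-V/def2-TZVP//B3LYP-D3(BJ)/def2-SVP in the gas phase came out 3.7 kcal/mol too low.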